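Let us start with what sits on the reacting atoms. We have the nitrile oxide `[O-:1][N+:5]#[C:6]C1CC1` on one side of the board and the alkene `[CH2:3]=[CH:4]COC` on the other. In the dipole the chain runs O1, N5, C6. O1 carries the formal negative charge, N5 carries the formal positive charge, and C6 carries a cyclopropyl ring. In the alkene the double bond joins C3 and C4. C3 is a bare methylene end with two hydrogens, while C4 has one hydrogen and the methoxymethyl group. So each reactant brings two reacting ends, and these ends can pair in two ways.

Both pairings close a five-membered ring from O1, N5, C6, C3 and C4, and on both C3-C4 drops to a single bond. In each product C6-N5 is drawn as a double bond. Let us write out the fork. On the substituted carbon at carbon path, C6-C4 forms and O1-C3 forms, and the carbon with the cyclopropyl ring ends up bonded to the carbon with the methoxymethyl group: `C1CC1[C:6]#[N+:5][O-:1].COC[CH:4]=[CH2:3]>>COC[C@H:4]1[C:6](C2CC2)=[N:5][O:1][CH2:3]1`. On the substituted carbon at oxygen path, C6-C3 forms and O1-C4 forms, and the methoxymethyl group ends up on the ring carbon bonded to oxygen: `C1CC1[C:6]#[N+:5][O-:1].COC[CH:4]=[CH2:3]>>COC[C@H:4]1[O:1][N:5]=[C:6](C2CC2)[CH2:3]1`. The two products are `COC[C@@H]1CON=C1C1CC1` and `COC[C@@H]1CC(C2CC2)=NO1`.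

What should we look for before any energy is on the board? The forecaster reasoned that the highest occupied orbital of the alkene would have its larger coefficient on C3. It reasoned that this end should pair with the large coefficient on C6. The forecaster thought that the methoxymethyl group would perturb the double bond only weakly. The forecaster argued that the carbon end with its cyclopropyl ring should meet the bare C3, and that the small oxygen end should approach C4. It judged that the path forming C6-C4 and O1-C3 would pair poorly matched coefficients. The forecaster expected that the substituted carbon at oxygen path would have the lower barrier, and it guessed a definite size for the gap.

Energies are given in electronic energy at ωB97M-V/def2-TZVP//B3LYP-D3(BJ)/def2-SVP in the gas phase, unless something else is named, and a barrier is counted from the separated molecules. The blind forecast that the substituted carbon at oxygen path would have the lower barrier holds: the barrier in electronic energy above the separated molecules at ωB97M-V/def2-TZVP//B3LYP-D3(BJ)/def2-SVP in the gas phase on the substituted carbon at carbon path, 13.8 kcal/mol, is higher than that on the substituted carbon at oxygen path, 12.4 kcal/mol. On the size of the gap, the blind forecast of 3.0 kcal/mol for the gap by which the substituted carbon at oxygen path would lie below the other, both barriers taken in electronic energy above the separated molecules at ωB97M-V/def2-TZVP//B3LYP-D3(BJ)/def2-SVP in the gas phase, came out 1.6 kcal/mol too large, which counts as a hit.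

Now we walk each path to its transition state, where the reacting atoms form a ring of five atoms. Bond orders are Wiberg bond orders in the IAO basis and charges are IAO charges, at B3LYP-D3(BJ)/def2-SVP. We take the substituted carbon at carbon path and ask how far its two new bonds have come. In the optimised structure, C6-C4 has made 30% of its change in bond order at the transition state of the substituted carbon at carbon path, and O1-C3 has made 26% of its change in bond order. The same question goes to the rival path, with its own pair of bonds. In the computed structure, C6-C3 has made 29% of its change in bond order at the transition state of the substituted carbon at oxygen path, and O1-C4 has made 22% of its change in bond order. The transition state is early in both paths.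

Next we look at the charges, atom by atom. The two paths are about the same in the charge on C6 and the charge on O1, all at the transition state. What we can still set side by side are the two alkene carbons. The calculation places -0.16 e on C4 at the transition state of the substituted carbon at carbon path and -0.25 e on C3. At the other saddle point it places -0.31 e on C3 at the transition state of the substituted carbon at oxygen path and -0.11 e on C4.

Now we bring the two barriers side by side. The substituted carbon at oxygen path is favoured over the substituted carbon at carbon path, of the paths computed, and the barrier in electronic energy above the separated molecules at ωB97M-V/def2-TZVP//B3LYP-D3(BJ)/def2-SVP in the gas phase of the substituted carbon at carbon path lies 1.4 kcal/mol above that of the substituted carbon at oxygen path.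

What about the two products, each measured against the starting molecules? The reaction energy in electronic energy between the separate, relaxed molecules of the two sides at ωB97M-V/def2-TZVP//B3LYP-D3(BJ)/def2-SVP in the gas phase on the substituted carbon at oxygen path, -51.0 kcal/mol, is lower than that on the substituted carbon at carbon path, -49.6 kcal/mol.

Finally we return to the two transition states once more. The barrier in electronic energy above the separated molecules at B3LYP-D3(BJ)/def2-SVP in the gas phase on the substituted carbon at oxygen path, 8.2 kcal/mol, and that on the substituted carbon at carbon path, 8.8 kcal/mol, are about the same.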